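Which bonds have to be made and broken in `C=C[C:5]#[N+:4][O-:9].C[C:3](C)=[N:2]CC#N>>C=C[C:5]1=[N:4][O:9][C:3](C)(C)[N:2]1CC#N`?

The step drawn here, read from left to right, is a 1,3-dipolar cycloaddition of a nitrile oxide to an imine.

Two bonds have to form: C5-N2 and O9-C3. No bond has to break outright, and no atom leaves. Two drawn bonds lose order instead: C5-N4 drops to a double bond, and N2-C3 drops to a single bond.

What does the nitrile oxide bring to this? In `C=C[C:5]#[N+:4][O-:9]` the three atoms C5, N4 and O9 stand in a row. C5 is triple-bonded to N4, which carries the formal positive charge, and O9 carries the formal negative charge. C5 also bears a vinyl group, whose carbon-carbon double bond stands unchanged on both sides of the reaction.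

What does the imine bring? In `C[C:3](C)=[N:2]CC#N` a double bond joins C3 to N2. C3 bears two methyl groups and no hydrogen. N2 bears a cyanomethyl group, a methylene carbon joined to a cyano group, and this group also stands unchanged on both sides.

Which atom meets which? C5 pairs with N2, and O9 pairs with C3: the carbon end of the nitrile oxide meets the nitrogen of the imine, and its oxygen end meets the carbon of the imine.

What is new in `C=C[C:5]1=[N:4][O:9][C:3](C)(C)[N:2]1CC#N`? A ring of five atoms, closed by the new bonds C5-N2 and O9-C3. C3 now bears two methyl groups, O9 and N2 on four single bonds. N2 bears three single bonds, and the formal charges are gone.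

Both barriers are electronic energies in the gas phase, counted from the separated molecules, on geometries from B3LYP-D3(BJ)/def2-SVP. From M06-2X/def2-TZVP to ωB97M-V/def2-TZVP this step's barrier goes from 12.3 kcal/mol to 9.7 kcal/mol: by -2.6 kcal/mol. Of its class 57 steps are computed alike: for them that move has a median of -2.5 kcal/mol, and eight of ten lie between -3.3 kcal/mol and -1.6 kcal/mol: this step lies inside that span. In eight of ten or more of these steps the class's median, added to the barrier at M06-2X/def2-TZVP, gave the barrier at ωB97M-V/def2-TZVP to within 0.9 kcal/mol: on a next step of the class computed alike allow for that much. This step's own sum, 9.8 kcal/mol, misses its barrier at ωB97M-V/def2-TZVP by 0.1 kcal/mol: within the allowance; taken as it is, the barrier at M06-2X/def2-TZVP misses that at ωB97M-V/def2-TZVP by 2.6 kcal/mol; this step is one of the 57 steps counted.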